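The reactant `C[N:6](C)[C@H:7](N)[CH2:3][C:1]#N` carries a dimethylamino group, an amino group and one hydrogen on the stereocentre C7, and the neighbouring methylene carbon C3 bears a cyano group through its carbon C1; the step as drawn is `C[N:6](C)[C@H:7](N)[CH2:3][C:1]#N>>N[CH:7]=[CH2:3].C[N:6](C)[C:1]#N`. In this step, as in every member of its class, a carbon-nitrogen bond forms, a carbon-carbon bond breaks, a carbon-nitrogen bond breaks and a carbon-carbon single bond becomes a double bond; the members are steps that start from one molecule, all from two public data sets and recomputed here. For the class it counts which bonds change and which of them share an atom, nothing else in the molecule; no member has more than 10 non-hydrogen atoms. The molecule has a chain of three carbons, C7, C3 and C1, which ends in the carbon-nitrogen triple bond at C1. N6, the nitrogen of the dimethylamino group, is bonded to C7 and is separated from C1 by C7 and C3. N6-C1 forms, joining that nitrogen to the cyano carbon. C3-C1 breaks and C7-N6 breaks, so the one reactant molecule comes apart into two. At the saddle point the reacting atoms N6, C7, C3 and C1 form a ring of four atoms. C7-C3 rises to a double bond, and in `[CH2:3]=[CH:7]N` C7 bears the amino group and one hydrogen while C3 bears two hydrogens. New in `C[N:6](C)[C:1]#N` is the bond between N6 and C1: N6 bears two methyl groups and the cyano group. Electronic energies in the gas phase, barriers from the minimum at the reactant end of the path; both levels on geometries from B3LYP-D3(BJ)/def2-SVP. The barrier of this step: 60.7 kcal/mol at B3LYP-D3(BJ)/def2-SVP; 67.9 kcal/mol at ωB97M-V/def2-TZVP; the move, +7.2 kcal/mol. Among the 419 steps of its class computed alike the median move is +3.8 kcal/mol; between +0.7 kcal/mol and +7.7 kcal/mol lie eight of ten: this step lies inside that span. A median move of +3.8 kcal/mol is less than the scatter around it: the allowance counts for more than the median; for a next step computed alike expect the barrier at ωB97M-V/def2-TZVP within 3.9 kcal/mol of its barrier at B3LYP-D3(BJ)/def2-SVP plus the class's median: eight of ten or more of the counted steps lay inside. With nothing added this step's barriers at B3LYP-D3(BJ)/def2-SVP and at ωB97M-V/def2-TZVP lie 7.2 kcal/mol apart; adding the median gives 64.5 kcal/mol and leaves 3.4 kcal/mol: within the allowance. The 419 steps counted include this step.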